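What can be read off the drawings before any energy is asked for? One reactant, `[CH:9]#[N+:7][NH-:1]`, is a chain of three heavy atoms: C9 bears one hydrogen, N7 in the middle carries the formal positive charge, and N1 at the other end bears one hydrogen and the formal negative charge. The other reactant, `[CH:5]#[C:4]C[Si](C)(C)C`, is an alkyne. Its carbon C5 bears a hydrogen, and its carbon C4 bears a methylene group that leads on to the trimethylsilyl group. In the product `C[Si](C)(C)C[c:4]1[cH:9][n:7][nH:1][cH:5]1` two new bonds are drawn: C9-C4 forms and N1-C5 forms. The molecule so drawn holds a ring of five atoms, with the silylmethyl group on C4 between two ring carbons that each bear a hydrogen.

How high would the climb be, judged by eye? The forecaster reasoned that the carbon end of the three-atom chain is its more nucleophilic end. It thought that the silylmethyl group makes the hydrogen-bearing alkyne carbon the more nucleophilic one, so that the pairing asked about should be the less natural match, but that inference is mistaken: on those premises the pairing would be the matched one, joining each partner's more nucleophilic end to the other's less nucleophilic end. The forecaster judged that this three-atom partner is very reactive and cheap to distort, so the barrier should still be small. For the reaction energy, the forecaster argued that pi bonds are traded for two sigma bonds in a stabilised ring, and it assumed a high-lying starting partner, so a large release of energy was expected.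

Any number needs its convention stated beforehand: energies are given in electronic energy at ωB97M-V/def2-TZVP//B3LYP-D3(BJ)/def2-SVP in the gas phase, unless something else is named, and a barrier is counted from the separated molecules. For this saddle point the calculation finds a barrier in electronic energy above the separated molecules at ωB97M-V/def2-TZVP//B3LYP-D3(BJ)/def2-SVP in the gas phase that comes to 11.0 kcal/mol. The blind forecast of 10.0 kcal/mol for the barrier in electronic energy above the separated molecules at ωB97M-V/def2-TZVP//B3LYP-D3(BJ)/def2-SVP in the gas phase lies 1.0 kcal/mol under the calculated value and counts as a hit. As to the energy balance of the two sides, the blind forecast of -77.0 kcal/mol for the reaction energy in electronic energy between the separate, relaxed molecules of the two sides at ωB97M-V/def2-TZVP//B3LYP-D3(BJ)/def2-SVP in the gas phase lies 30.8 kcal/mol over the calculated value.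

Which other numbers may be called the barrier of this same saddle point? Begin with the vibrations at rest: going from electronic energy to electronic energy with zero-point energy at B3LYP-D3(BJ)/def2-SVP in the gas phase raises the barrier, counted from the separated molecules, by 1.3 kcal/mol. The enthalpy of activation is the gap in enthalpy between the saddle point and the starting molecules, meaning the electronic gap with zero-point and thermal terms added. On that count, going from electronic energy to enthalpy at B3LYP-D3(BJ)/def2-SVP in the gas phase moves the barrier, counted from the separated molecules, by 0.7 kcal/mol, which counts as about the same. What about free energy? The harmonic treatment yields a barrier in free energy (harmonic, 1 atm) above the separated molecules at ωB97M-V/def2-TZVP//B3LYP-D3(BJ)/def2-SVP in the gas phase that comes to 23.6 kcal/mol. With the low modes handled otherwise, one obtains a barrier in free energy (low modes after Grimme, 1 atm) above the separated molecules at ωB97M-V/def2-TZVP//B3LYP-D3(BJ)/def2-SVP in the gas phase that comes to 24.2 kcal/mol. With the other standard state, the harmonic figure is a barrier in free energy (harmonic, 1 M) above the separated molecules at ωB97M-V/def2-TZVP//B3LYP-D3(BJ)/def2-SVP in the gas phase that comes to 21.7 kcal/mol.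

What does the choice of method do on fixed geometries? Side by side, with the saddle point and the minima on both sides kept as optimised at B3LYP-D3(BJ)/def2-SVP, the barrier in electronic energy above the separated molecules in the gas phase comes to 7.9 kcal/mol at B3LYP-D3(BJ)/def2-SVP, 10.5 kcal/mol at M06-2X/6-311+G(d,p), 9.5 kcal/mol at M06-2X/6-31G(d) and 11.0 kcal/mol at ωB97M-V/def2-TZVP.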